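Exam question: which number is "the barrier" of the step `CC(C)/[CH:2]=[S+:8]/[O-:4].FC[C:5]#[CH:1]>>CC(C)[C@@H:2]1[S:8][O:4][C:5](CF)=[CH:1]1`, and how does that number depend on the way it is counted?

Two new bonds have to be made: C2-C1 and O4-C5. C2 is the carbon bonded to S8 and bearing the isopropyl group, and O4 is the oxygen on S8. C1 is the terminal carbon of the alkyne, and C5 is the inner one, which bears the fluoromethyl group. C2-S8 drops to a single bond, and C1-C5 drops to a double bond. In the drawn product, C2, S8, O4, C5 and C1 stand in a ring of five atoms, with the double bond between C1 and C5. The step drawn here, read from left to right, is a 1,3-dipolar cycloaddition of a sulfine (a thiocarbonyl oxide) to an alkyne. This sulfine has two forms, and this step starts from the one with the larger group on carbon across from the oxygen; its barrier and reaction energy count from that form alone.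

Three questions are open. How high is the saddle point? From which starting point is its height counted? How far does the number move when the same structures are taken to other levels of theory?

Here the level is ωB97M-V/def2-TZVP//B3LYP-D3(BJ)/def2-SVP in the gas phase, energies are told in electronic energy and a barrier is measured from the separated molecules, save where something else is named. The calculation gives this saddle point an 18.0 kcal/mol barrier at ωB97M-V/def2-TZVP//B3LYP-D3(BJ)/def2-SVP in the gas phase, in electronic energy, above the separated molecules.

That count starts from the separated molecules. The two partners also form a complex, and the minimum of that complex at the reactant end of the path is a second starting point. The same saddle point has a 22.2 kcal/mol barrier at ωB97M-V/def2-TZVP//B3LYP-D3(BJ)/def2-SVP in the gas phase, in electronic energy, above the complex of the two partners. How far apart do the two starting points lie? Counted from the complex of the two partners the barrier in electronic energy at B3LYP-D3(BJ)/def2-SVP in the gas phase is 7.0 kcal/mol higher than counted from the separated molecules. One caution: in a basis of this size each partner borrows the other's basis functions once the two are close, which lowers the complex and the transition state by a few kcal/mol against the separated molecules (basis-set superposition).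

Next comes the level of theory. Keeping the structures of the saddle point and of the minima on both sides as B3LYP-D3(BJ)/def2-SVP gave them, the barrier in electronic energy above the separated molecules in the gas phase is 7.4 kcal/mol at B3LYP-D3(BJ)/def2-SVP, 14.1 kcal/mol at PBE0-D3(BJ)/def2-TZVP, 15.0 kcal/mol at ωB97X-D/6-311+G(d,p) and 18.0 kcal/mol at ωB97M-V/def2-TZVP. What does each shift come to against the level that supplied the structures? With B3LYP-D3(BJ)/def2-SVP as the reference, PBE0-D3(BJ)/def2-TZVP//B3LYP-D3(BJ)/def2-SVP gives a barrier, counted from the separated molecules, that is 6.7 kcal/mol higher, in electronic energy in the gas phase. In the same way, with B3LYP-D3(BJ)/def2-SVP as the reference, ωB97X-D/6-311+G(d,p)//B3LYP-D3(BJ)/def2-SVP gives a barrier, counted from the separated molecules, that is 7.6 kcal/mol higher, in electronic energy in the gas phase.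

Where does the step lead? The step has a reaction energy of -62.1 kcal/mol at B3LYP-D3(BJ)/def2-SVP in the gas phase, in electronic energy, between the minima at the two ends of the path. The path has a reaction energy of -51.5 kcal/mol at ωB97M-V/def2-TZVP//B3LYP-D3(BJ)/def2-SVP in the gas phase, in electronic energy, between the minima at the two ends of the path.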